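Trust only what the drawing shows. The step as drawn is `C/[CH:3]=[CH:2]/[CH2:9][O:6]/[CH:5]=[CH:4]/c1cccc(F)c1>>C[C@@H:3]([CH:2]=[CH2:9])[C@@H:4](c1cccc(F)c1)[CH:5]=[O:6]`. C3 bears a methyl group and C4 bears a meta-fluorophenyl ring. O6 links C5 to the methylene carbon C9, and C2 stands between C9 and C3. Two drawn changes define the step: C4-C3 forms and O6-C9 breaks. Around them, C5-O6 rises to a double bond and C9-C2 rises to a double bond, while C4-C5 drops to a single bond and C2-C3 drops to a single bond. As drawn, from left to right, this step is a Claisen-type [3,3]-sigmatropic rearrangement of an allyl vinyl or allyl aryl ether, sulfide or amine. Nothing on the page says when each of these bonds moves, or how high the path climbs.

From these structures one would expect a single cyclic transition state with no intermediate. The forecaster reasoned that O6-C9 would break ahead of the forming C4-C3. The forecaster argued that the developing carbonyl at C5-O6 would gain stabilisation early, and that the aryl group would hold partial positive character at C4 and C5. The forecaster judged that the transition state should sit centrally. The new carbonyl should push it forward, but the cleaving carbon-oxygen bond should keep it near the centre. The forecaster inferred a barrier height from the conjugating aryl group on the vinyl part.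

Each of these claims needs testing, and the terms come ahead of the numbers. Here the level is B3LYP-D3(BJ)/def2-SVP in the gas phase, energies are told in electronic energy and a barrier is measured from the minimum at the reactant end of the path, save where something else is named. By bond order is meant the Wiberg bond order in the IAO basis.

Where do C4-C3 and O6-C9 stand at the opening of the stretch? Once 1% of the stretch of the path in which the bonds change lies behind, the electronic energy at B3LYP-D3(BJ)/def2-SVP in the gas phase has come to 11.4 kcal/mol above the minimum at the reactant end of the path; C4-C3 measures 2.72 Å (bond order 0.03), O6-C9 measures 1.49 Å (0.86).

Where does the transition state lie on this stretch? 40% of the stretch of the path in which the bonds change lies before the transition state. The blind forecast that the transition state would be central holds: judged by how far the bond changes have come at the transition state, 45% on average (under 40% early, over 60% late), the transition state is central; the per cent of the stretch says where it lies on the way, which is another measure.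

How high is the climb to that saddle point? The calculation gives a barrier that comes to 29.6 kcal/mol in electronic energy above the minimum at the reactant end of the path at ωB97M-V/def2-TZVP//B3LYP-D3(BJ)/def2-SVP in the gas phase. Against it stands a barrier that comes to 23.8 kcal/mol in electronic energy above the minimum at the reactant end of the path at B3LYP-D3(BJ)/def2-SVP in the gas phase. The blind forecast of 28.0 kcal/mol for the barrier in electronic energy above the minimum at the reactant end of the path at B3LYP-D3(BJ)/def2-SVP in the gas phase was 4.2 kcal/mol too high.

Which moves sooner, O6-C9 or C4-C3? O6-C9 reaches half of its change at 32% of the stretch of the path in which the bonds change, and C4-C3 reaches half of its change at 60% of that stretch. And at the saddle point itself? At the transition state, C4-C3 is less advanced than O6-C9. As for the sequence, the blind forecast that O6-C9 would change before C4-C3 along the path holds: along the path O6-C9 changes before C4-C3.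

How many stages does the path run in? The forecast that the path would run in one stage holds: the path runs in one stage.

And what do C4-C3 and O6-C9 show close to the end of the stretch? Once 96% of the stretch of the path in which the bonds change lies behind, the electronic energy at B3LYP-D3(BJ)/def2-SVP in the gas phase has come to 1.5 kcal/mol above the minimum at the reactant end of the path; C4-C3 measures 1.70 Å (bond order 0.86), O6-C9 measures 2.54 Å (0.03). The point at 96% of that stretch is not the path's end: its energy stands 11.5 kcal/mol above the minimum at the product end of the path. The step carries a -10.0 kcal/mol reaction energy in electronic energy between the minima at the two ends of the path at B3LYP-D3(BJ)/def2-SVP in the gas phase.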